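Start with the groups on the reacting atoms, read off the reaction as drawn: `[CH:2]#[N+:8][NH-:4].COB(OC)/[CH:7]=[CH:9]/C>>COB(OC)[C@@H:7]1[NH:4][N:8]=[CH:2][C@H:9]1C`. The step drawn here, read from left to right, is a 1,3-dipolar cycloaddition of a nitrile imine to an alkene.

The three-atom partner, `[CH:2]#[N+:8][NH-:4]`, carries no substituent beyond hydrogen. C2 bears one hydrogen and is triple-bonded to N8, N8 carries the formal positive charge, and N4, singly bonded to N8, bears one hydrogen and the formal negative charge. The alkene, `COB(OC)/[CH:7]=[CH:9]/C`, is an alkenyl boronic ester. C7 bears the boron with its two methoxy groups, C9 bears a methyl group, each of these two carbons also carries one hydrogen, and the boron and the methyl group lie on opposite sides of the C9-C7 double bond as drawn.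

Two bonds form, and each joins one partner to the other. C2-C9 is the new bond at the carbon end of the three-atom partner, and it goes to the alkene carbon with the methyl group. N4-C7 is the new bond at the nitrogen end, and it goes to the alkene carbon with the boron. C9-C7 drops to a single bond. C2-N8 is drawn triple on the left and double on the right. The boron has no bond that changes.

What is new in `COB(OC)[C@@H:7]1[NH:4][N:8]=[CH:2][C@H:9]1C` is a neutral five-membered ring of C7, N4, N8, C2 and C9, in which C7 and C9 are stereocentres, each drawn with a defined configuration.

On geometries from B3LYP-D3(BJ)/def2-SVP throughout: electronic energies in the gas phase, with barriers from the complex of the two partners. The two molecules first bind to a complex that lies 8.8 kcal/mol below them at B3LYP-D3(BJ)/def2-SVP; from the separated molecules the saddle point stands at 1.2 kcal/mol: the barriers here count from the complex, where the climb starts. One caution: in a basis of this size each partner borrows the other's basis functions once the two are close, which lowers the complex and the transition state by a few kcal/mol against the separated molecules (basis-set superposition). This step's barrier reads 10.0 kcal/mol at B3LYP-D3(BJ)/def2-SVP and 11.4 kcal/mol at ωB97M-V/def2-TZVP, a move by +1.4 kcal/mol. The class's own record, 285 steps computed alike: a median move of +1.8 kcal/mol, eight of ten from +0.5 kcal/mol to +3.1 kcal/mol: this step lies inside that span. In eight of ten or more of these steps the class's median, added to the barrier at B3LYP-D3(BJ)/def2-SVP, gave the barrier at ωB97M-V/def2-TZVP to within 1.3 kcal/mol: on a next step of the class computed alike allow for that much. This step's own sum, 11.8 kcal/mol, misses its barrier at ωB97M-V/def2-TZVP by 0.4 kcal/mol: within the allowance; without the median added the miss is 1.4 kcal/mol; this step is one of the 285 steps counted.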